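The two reactants are `O[CH2:5]O` and `[H]/[N:9]=[C:1](\C)[N:2]=[C:4]=C`. In the former, C5 carries two hydroxy groups and the hydrogen H5. In the latter, the imine nitrogen N9 is doubly bonded to C1, which also bears a methyl group and is singly bonded to N2; N2 in turn is doubly bonded to C4, the central carbon of a cumulated unit that ends in a methylene group. The product is `C=[C:4](/[N:2]=[C:1](/C)[NH2:9])[CH:5](O)O`. Reading one drawing against the other, C5-C4 forms, N9-H5 forms and C5-H5 breaks. Along the chain between the two new bonds, C1-N9 drops to a single bond, C1-N2 rises to a double bond, and C4-N2 drops to a single bond. At the saddle point the reacting atoms form a ring of six atoms. The saddle point and the minima on both sides were optimised at B3LYP-D3(BJ)/def2-SVP, and the other levels considered are single points on those structures.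

Two questions are open. What does each of the other levels do to the barrier of this step? And how high is the barrier at each of them? A convention is needed to begin with: unless something else is named, an energy here is an electronic energy at B3LYP-D3(BJ)/def2-SVP in the gas phase, and a barrier is counted from the separated molecules.

The shifts are taken in turn, beginning with the level that keeps the basis set of the optimisation: set against B3LYP-D3(BJ)/def2-SVP, B3LYP/def2-SVP//B3LYP-D3(BJ)/def2-SVP raises the barrier, counted from the separated molecules, by 6.4 kcal/mol, both in electronic energy in the gas phase. For the remaining level, set against B3LYP-D3(BJ)/def2-SVP, ωB97M-V/def2-TZVP//B3LYP-D3(BJ)/def2-SVP raises the barrier, counted from the separated molecules, by 9.8 kcal/mol, both in electronic energy in the gas phase.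

The barriers themselves come next, in the same sequence of levels. The calculation finds a barrier of 33.9 kcal/mol in electronic energy above the separated molecules at B3LYP-D3(BJ)/def2-SVP in the gas phase. The single point beside it yields a barrier of 40.3 kcal/mol in electronic energy above the separated molecules at B3LYP/def2-SVP//B3LYP-D3(BJ)/def2-SVP in the gas phase. The remaining single point has a barrier of 43.7 kcal/mol in electronic energy above the separated molecules at ωB97M-V/def2-TZVP//B3LYP-D3(BJ)/def2-SVP in the gas phase.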